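In `C[O:1][C:8](C)(C)/[C:4](N)=[CH:3]/N>>C[O:1][CH:3](N)[C:4](N)=[C:8](C)C`, C3-O1 forms. C8-O1 breaks. A carbon-oxygen bond forms, a carbon-oxygen bond breaks, a carbon-carbon single bond becomes a double bond and a carbon-carbon double bond becomes a single bond: this pattern the step shares with the other members of its class, steps that start from one molecule, all from two public data sets, all recomputed at one level. Of a structure only the changing bonds, and which of them have an atom in common, decide on membership; 10 non-hydrogen atoms is the largest member's size.

The reactant is an open-chain molecule, and its one carbon-carbon double bond joins C4 to C3. C8 is a quaternary carbon: it bears O1, two methyl groups and C4, and it has no hydrogen. O1 is the oxygen of a methoxy group, bonded to one methyl carbon and to C8. C4 carries an amino group and no hydrogen. C3 carries an amino group and one hydrogen. Along the chain, C3 lies two bonds from C8, with C4 between them. O1 is bonded to C8 at the start and to C3 at the end, and at the saddle point O1, C8, C4 and C3 form a ring of four atoms. In the same step, C4-C3 drops to a single bond and C8-C4 rises to a double bond. The product is an isomer of the reactant. Its new double bond has two methyl groups on C8, and an amino group and C3 on C4, with no hydrogen on either carbon. C3 now bears the methoxy group, an amino group, a hydrogen and C4, four different substituents.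

One level throughout, B3LYP-D3(BJ)/def2-SVP, geometries and harmonic frequencies included; 298.15 K, an ideal gas at 1 atm; in this class one molecule passes through the saddle point; each barrier is taken from the minimum at the reactant end of the path. The Gibbs free energy of activation is the electronic barrier plus the changes in zero-point energy and thermal enthalpy, plus the entropy term, which is minus the temperature times the change in entropy. This step has an electronic barrier of 45.7 kcal/mol; in free energy it stands at 41.3 kcal/mol: a correction of -4.4 kcal/mol. -1.8 kcal/mol is the entropy term by itself: translation and nearly all rotation of the single molecule carry through to the saddle point unchanged. Counted over 284 of the class's steps, the correction has a median of -2.2 kcal/mol; the middle four fifths reach from -3.3 kcal/mol to -0.7 kcal/mol; the step told here lies under that range. To estimate a further step of this class, take 2.2 kcal/mol off its electronic barrier and expect to be within 1.5 kcal/mol, as for at least four in five counted steps. Here: 45.7 kcal/mol less 2.2 kcal/mol leaves 43.5 kcal/mol, against 41.3 kcal/mol computed: 2.2 kcal/mol apart, outside the margin.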